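Read from the drawn structures, a diazo group, a carbonyl group and a methylene group bound to an oxazole ring sit at the reacting atoms of `O=[C:5]([CH:1]=[N+:4]=[N-:8])[CH2:3]c1ncco1>>[N:8]#[N:4].O=[C:5]=[CH:1][CH2:3]c1ncco1`.

As drawn, from left to right, this step is a Wolff rearrangement.

What does the one reactant hold at these atoms? C5 is the carbonyl carbon: it bears the oxygen and has two carbon neighbours, C1 and C3. C1 carries one hydrogen and the diazo group. In that group N4, bound to C1, has the positive formal charge, and the terminal N8 has the negative one. C3 is the methylene carbon. Besides C5, it is bound to the oxazole ring, at the ring carbon that stands between the ring nitrogen and the ring oxygen. This five-membered ring has no labelled atom and is the same on both sides of the arrow.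

Which bonds are lost? Two bonds break in the same step. C1-N4 breaks, which separates the diazo nitrogens from the carbon skeleton. C3-C5 breaks as well, which parts the methylene carbon from the carbonyl carbon.

What takes their place? One new bond joins the skeleton again: C3-C1 forms. The methylene carbon keeps its bond to the oxazole ring and now has C1 as its other carbon partner.

What is new in the products? N4-N8 rises to a triple bond, and N4 and N8 make up the dinitrogen molecule `N#N`. C5-C1 rises to a double bond, which gives the ketene `O=[C:5]=[CH:1][CH2:3]c1ncco1`. C5 now bears its oxygen and C1, each by a double bond, and C1 bears its hydrogen and C3. Both products are free of formal charges.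

Counted from the reactant at its lowest located minimum; in this class one molecule passes through the saddle point; all at B3LYP-D3(BJ)/def2-SVP in the gas phase, the geometries and harmonic frequencies too. Zero-point energy is what a molecule's vibrations keep at absolute zero; a barrier takes in its change from starting point to saddle point. The barrier goes from 45.8 kcal/mol in electronic energy to 42.0 kcal/mol with zero-point energy: by -3.8 kcal/mol. 104 reactions counted for the class: a median correction of -3.6 kcal/mol, four in five between -3.9 kcal/mol and -3.3 kcal/mol. A margin of 0.3 kcal/mol around the electronic barrier less 3.6 kcal/mol took in at least four in five of these reactions: keep it for a further reaction. 45.8 kcal/mol less 3.6 kcal/mol leaves 42.2 kcal/mol; computed: 42.0 kcal/mol; the gap, 0.2 kcal/mol, lies inside the margin. With the geometries unchanged, a better level, ωB97M-V/def2-TZVP, gives this step an electronic barrier of 35.4 kcal/mol.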